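`C[C:4](=[CH2:5])[CH-:8][N+:1](Cc1ccccc1)=[CH2:3]`

C3-C5 is the bond that has to be made in `C[C:4](=[CH2:5])[CH-:8][N+:1](Cc1ccccc1)=[CH2:3]>>C[C:4]1=[CH:8][N:1](Cc2ccccc2)[CH2:3][CH2:5]1`. N1-C3 drops to a single bond, C4-C5 drops to a single bond, and C8-C4 rises to a double bond. In the reactant the atoms form an open chain that runs C3, N1, C8, C4, C5. C3 is the methylene end of the N1-C3 double bond and C5 is the methylene end of the C4-C5 double bond. N1 carries the formal positive charge and the benzyl group, C8 carries the formal negative charge and one hydrogen, and C4 carries the methyl group. C3 and C5 stand at the two ends of that chain, so joining them closes a ring. The drawn product is neutral and holds a five-membered ring. In the product N1 is bonded to C3, C8 and the benzylic carbon, and C8 is joined to C4 by the double bond. No hydrogen moves between atoms, and the phenyl ring takes no part in the drawn change. The step drawn here, read from left to right, is a 1,5-electrocyclisation of a C-vinyl azomethine ylide.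

The bond to watch along the path is C3-C5, absent from the reactant. Distances and energies enter from here on. Barriers are counted from the minimum at the reactant end of the path; unless something else is named they are given in electronic energy, in the gas phase, at B3LYP-D3(BJ)/def2-SVP. By bond order is meant the Wiberg bond order in the IAO basis. How far apart do C3 and C5 stand as the stretch in which the bonds change opens? At 1% of the stretch of the path in which the bonds change the electronic energy at B3LYP-D3(BJ)/def2-SVP in the gas phase is 4.9 kcal/mol above the minimum at the reactant end of the path, with C3-C5 at 2.87 Å (bond order 0.20).

Where does the transition state lie? The transition state lies at 38% of the stretch of the path in which the bonds change. How far has the bond change come at that saddle point? Judged by how far the bond change has come at the transition state, 32% (under 40% early, over 60% late), the transition state is early; the per cent of the stretch says where it lies on the way, which is another measure. Along the path the bonds change in one stage.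

How high is the barrier to joining C3 and C5? The calculation gives a barrier in electronic energy above the minimum at the reactant end of the path at B3LYP-D3(BJ)/def2-SVP in the gas phase that comes to 9.9 kcal/mol. Beside it stands a barrier in electronic energy above the minimum at the reactant end of the path at ωB97M-V/def2-TZVP//B3LYP-D3(BJ)/def2-SVP in the gas phase that comes to 9.1 kcal/mol.

What has become of C3-C5 on the other side of the saddle point? At 73% of the stretch of the path in which the bonds change the electronic energy at B3LYP-D3(BJ)/def2-SVP in the gas phase is 3.4 kcal/mol below the minimum at the reactant end of the path, with C3-C5 at 2.03 Å (bond order 0.82). At 73% of that stretch the path is not yet at its end: the energy there lies 35.1 kcal/mol above the minimum at the product end of the path. For the step as drawn there is a reaction energy of -38.5 kcal/mol in electronic energy between the minima at the two ends of the path at B3LYP-D3(BJ)/def2-SVP in the gas phase.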